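In the nitrone `CC(=O)/[CH:6]=[N+:5](/C)[O-:1]` an acetyl group and a hydrogen sit on C6, the carbon doubly bonded to N5; N5 carries a methyl group and O1, and the drawing gives N5 a positive and O1 a negative formal charge. In the alkene `COC(=O)[CH:2]=[CH2:4]` a methoxycarbonyl group and a hydrogen sit on C2, and C4 is a methylene end. The product as drawn is `COC(=O)[C@H:2]1[C@@H:6](C(C)=O)[N:5](C)[O:1][CH2:4]1`. As drawn, from left to right, this step is a 1,3-dipolar cycloaddition of a nitrone to an alkene. Two bonds form, C6-C2 between the two substituted carbons and O1-C4 between the oxygen and the methylene end. C6-N5 drops to a single bond, and C2-C4 drops to a single bond. The product holds a ring of five atoms, made up of C2, C6, N5, O1 and C4; N5 and O1 carry no formal charge in it, and C2 and C6 are stereocentres. At the saddle point the reacting atoms form a ring of five atoms, and the arrangement is exo, with the methoxycarbonyl group as the reference group. The barriers told here are electronic energies, all at B3LYP-D3(BJ)/def2-SVP; a barrier is counted from the separated molecules; the structures are the gas-phase ones throughout, and a solvent model is laid on them in single-point calculations. In a conductor-like polarizable continuum model of acetonitrile this step's barrier is 6.5 kcal/mol; in the SMD (solvation model based on density) continuum model of acetonitrile it is 6.2 kcal/mol: a change of -0.3 kcal/mol. Looking at all 513 counted steps of this class, the shift of the barrier has -0.6 kcal/mol as its median and -1.0 kcal/mol to -0.1 kcal/mol as the span of eight in ten; this step is one of the counted; it lies within that span. With a further step of the class in view, its barrier in the conductor-like model of acetonitrile less 0.6 kcal/mol stands for the one in the SMD model of acetonitrile, in most cases within 0.5 kcal/mol, the span's greatest distance from the median; such a margin leaves each model's own error aside; the margin of this class is larger than half of its median shift (0.5 kcal/mol against 0.6 kcal/mol): in eight of ten counted steps the barrier shifts the same way, by -1.0 kcal/mol at one end and -0.1 kcal/mol at the other. For the step at hand, 6.5 kcal/mol less 0.6 kcal/mol gives 5.9 kcal/mol; the barrier computed in the SMD model of acetonitrile is 6.2 kcal/mol, a distance of 0.3 kcal/mol, inside the margin; with nothing taken off the gap would be the same, 0.3 kcal/mol.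

How often such an estimate holds was counted on some computed cases of the class; for further cases it may hold less often.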